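What happens to the bonds in `C[C@H:6]([O:2]N)[C@H:1](C)[NH2:4]>>C[C@@H:6]([NH2:4])[C@@H:1](C)[O:2]N`, and how far does the barrier of this step move between two kinds of calculation?

C6-N4 and C1-O2 are the two bonds that have to form, C6-O2 and C1-N4 the two that have to break. A carbon-nitrogen bond forms, a carbon-oxygen bond forms, a carbon-nitrogen bond breaks and a carbon-oxygen bond breaks: this pattern the step shares with the other members of its class, steps that start from one molecule, all from two public data sets, all recomputed alike. In the steps of one class the same bonds change and the same ones share an atom; the members have at most 10 non-hydrogen atoms.

The reactant is a single neutral molecule, an open chain of four carbons with no ring in it. Its two inner carbons, C6 and C1, are bonded to each other, and each bears one hydrogen and one methyl group. C6 also carries O2, and O2 carries an amino nitrogen at the end of its branch, which makes an aminooxy group on C6. C1 carries N4, a primary amino group with two hydrogens on the nitrogen. Both C6 and C1 are stereocentres as drawn. At the saddle point, C6, O2, C1 and N4 form a ring of four atoms. The product, an isomer of the reactant, has the new bonds from C6 to N4 and from C1 to O2: C6 now bears the primary amino group, and C1 now bears the aminooxy group.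

Electronic energies in the gas phase, barriers from the minimum at the reactant end of the path; both levels on geometries from B3LYP-D3(BJ)/def2-SVP. Between B3LYP-D3(BJ)/def2-SVP and ωB97M-V/def2-TZVP this step's barrier moves by -1.8 kcal/mol: from 81.8 kcal/mol to 80.0 kcal/mol. Among the 107 steps of its class computed alike the median move is +1.4 kcal/mol; between -1.9 kcal/mol and +6.9 kcal/mol lie eight of ten: this step lies inside that span. A median move of +1.4 kcal/mol is less than the scatter around it: the allowance counts for more than the median; for a next step computed alike expect the barrier at ωB97M-V/def2-TZVP within 5.5 kcal/mol of its barrier at B3LYP-D3(BJ)/def2-SVP plus the class's median: of the steps counted, eight of ten or more bear that out. This step's own barriers, 81.8 kcal/mol at B3LYP-D3(BJ)/def2-SVP and 80.0 kcal/mol at ωB97M-V/def2-TZVP, differ by 1.8 kcal/mol; with the median added the sum reads 83.2 kcal/mol and misses by 3.2 kcal/mol: within the allowance; for this one step adding the median widens the miss. This step belongs to the 107 steps counted.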